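The question is how the reaction `O=[N+]([O-])c1ccc([C:7]#[N+:6][O-:1])cc1.C[C:3]#[CH:2]>>C[c:3]1[o:1][n:6][c:7](-c2ccc([N+](=O)[O-])cc2)[cH:2]1` runs from the reactant end of its path to the product end: where the transition state lies, how high the barrier is and in what sequence the bonds change.

The ring of atoms in which the bonds change has five members: O1, N6, C7, C2 and C3. Three of them belong to the reactant `O=[N+]([O-])c1ccc([C:7]#[N+:6][O-:1])cc1`, in which C7 is joined to N6 by a triple bond and N6 to O1 by a single bond, with a formal positive charge on N6 and a formal negative charge on O1. C7 also carries the benzene ring with the nitro group in the para position. The other two belong to the reactant `[CH:2]#[C:3]C`, in which C2 and C3 are joined by a triple bond; C2 bears a hydrogen and C3 a methyl group. In the drawn product, `C[c:3]1[cH:2][c:7](-c2ccc([N+](=O)[O-])cc2)[n:6][o:1]1`, C7 is bonded to C2 and O1 to C3, so the five atoms close into a ring that keeps the nitrophenyl group on C7 and the methyl group on C3. Two bonds therefore form, C7-C2 and O1-C3.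

As drawn, from left to right, this step is a 1,3-dipolar cycloaddition of a nitrile oxide to an alkyne.

In the calculation, unless something else is named, barriers are counted from the complex of the two partners and given in electronic energy, in the gas phase, at B3LYP-D3(BJ)/def2-SVP. For the bonds, the bond orders are of Wiberg's kind, in the IAO basis and the charges are IAO charges.

Where on the path does the transition state lie? The transition state is reached at 21% of the stretch of the path in which the bonds change. The atoms to look at are the pairs C7 and C2, and O1 and C3: the point at 21% of the stretch of the path in which the bonds change has an electronic energy at B3LYP-D3(BJ)/def2-SVP in the gas phase of 15.8 kcal/mol above the complex of the two partners, with 2.22 Å for C7-C2 (bond order 0.26), 2.43 Å for O1-C3 (0.16).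

How high is the barrier? It comes out as a 15.8 kcal/mol barrier in electronic energy above the complex of the two partners at B3LYP-D3(BJ)/def2-SVP in the gas phase. Beside it stands an 18.6 kcal/mol barrier in electronic energy above the complex of the two partners at ωB97M-V/def2-TZVP//B3LYP-D3(BJ)/def2-SVP in the gas phase.

How far along their change in bond order do the two forming bonds stand at the transition state? At the transition state the two forming bonds stand, on average, at 18% of their change in bond order; under 40% counts as early and over 60% as late, so it is early; the per cent of the stretch measures something else, the place on the way.

Do the two new bonds change together or one after the other? Along the path C7-C2 changes before O1-C3. In figures, C7-C2 reaches half of its change at 41% of the stretch of the path in which the bonds change, and O1-C3 reaches half of its change at 58% of that stretch. The path runs in one stage.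

Next, the bonds to look at are again C7-C2 and O1-C3: the point at 49% of the stretch of the path in which the bonds change has an electronic energy at B3LYP-D3(BJ)/def2-SVP in the gas phase of 1.0 kcal/mol above the complex of the two partners, with 1.84 Å for C7-C2 (bond order 0.74), 2.17 Å for O1-C3 (0.46).

The path goes on beyond the point at 49% of that stretch: the energy there is still 78.2 kcal/mol above the minimum at the product end of the path. The calculation gives a reaction energy of -77.2 kcal/mol in electronic energy between the minima at the two ends of the path at B3LYP-D3(BJ)/def2-SVP in the gas phase.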